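A: In `COC(OC)[C@@H:5](C)[C:6](=O)[CH:8]=[N+:9]=[N-:3]>>COC(OC)[C@@H:5](C)[CH:8]=[C:6]=O.[N:9]#[N:3]`, C5-C8 forms, C5-C6 breaks and C8-N9 breaks.

B: That makes one bond formed and two broken. What else changes?

A: C6-C8 rises to a double bond and N9-N3 rises to a triple bond, all in the same step.

B: Take the reactant atom by atom. What stands on each carbon?

A: In `COC(OC)[C@@H:5](C)[C:6](=O)[CH:8]=[N+:9]=[N-:3]`, C6 is a carbonyl carbon, joined to C5 on one side and to C8 on the other. C8 carries one hydrogen and the diazo group, with N9 as the inner nitrogen, bearing the formal positive charge, and N3 as the terminal one, bearing the formal negative charge. C5 carries one hydrogen, a methyl group and the dimethoxymethyl group. It is the one stereocentre of the molecule.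

B: And where does each atom end up?

A: N9 and N3 leave as `N#N`, a neutral molecule. The other product is `COC(OC)[C@@H:5](C)[CH:8]=[C:6]=O`, a ketene, whose chain runs from C5 through C8 and C6 to the oxygen. C8 and C6 are doubly bonded there, and C6 is doubly bonded to the oxygen as well.

B: Does the carbonyl carbon keep its oxygen, then, while C8 trades its nitrogen for C5?

A: Yes. C5 passes from C6 to C8 with its three substituents, and the hydrogen on C8 stays where it is.

B: What about the stereocentre and the two methoxy groups?

A: Both structures draw C5 with the same spatial arrangement of its hydrogen, methyl group and dimethoxymethyl group. The methoxy groups stay on their carbon throughout.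

B: Each number in a solvent rests on single points at the gas-phase geometries, in electronic energy at B3LYP-D3(BJ)/def2-SVP, and is set against the gas phase; the barrier is counted from the minimum at the reactant end of the path; up to 0.5 kcal/mol counts as about the same.

A: The calculation gives this step a barrier of 43.2 kcal/mol in the gas phase.

B: In the conductor-like model acetonitrile leaves the barrier unchanged to the tenth of a kcal/mol and toluene leaves it unchanged to the tenth of a kcal/mol: both count as about the same as in the gas phase.

A: In SMD acetonitrile raises the barrier by 0.5 kcal/mol and toluene raises it by 0.8 kcal/mol: the first counts as about the same as in the gas phase.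

B: Between the conductor-like model and SMD the barrier differs most for toluene: by 0.8 kcal/mol, SMD's being the higher.

A: The charges are IAO charges.

B: The labelled atoms as drawn are the stereocentre C5, the carbonyl carbon C6, the diazo carbon C8 and the two nitrogens N9 and N3, and at them C5-C8 forms, C5-C6 and C8-N9 break, C6-C8 rises to a double bond and N9-N3 rises to a triple bond.

A: At the transition state the labelled atoms bear 0.34 e less charge, signs aside, than at the reactant end of the path.

B: Take 100 steps computed alike whose labelled atoms bear over 0.10 e less charge, signs aside, at the transition state: acetonitrile in the conductor-like model lowers the barrier in 31 of them, leaves it about the same in 36 and raises it in 33; this step is among the 36 with about the same barrier; in SMD acetonitrile leaves this step's barrier about the same. On the same geometries the more reliable ωB97M-V/def2-TZVP gives this step a gas-phase barrier of 33.4 kcal/mol.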